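Two bonds have to be made in `C=C[C:3]#[N+:8][O-:1].CC[C:7](C(=O)OC)=[CH2:9]>>C=C[C:3]1=[N:8][O:1][C@:7](CC)(C(=O)OC)[CH2:9]1`, C3-C9 and O1-C7, and none has to be broken outright. What is given up instead is bond order. C3-N8, a triple bond in the left-hand partner, drops to a double bond, and C9-C7, the double bond of the other partner, drops to a single bond. N8-O1 is drawn as a single bond on both sides of the arrow.

One partner is a nitrile oxide: a chain of C3, N8 and O1 with a formal positive charge on N8, a formal negative charge on O1 and a vinyl group on C3. The other is an acrylate ester whose alpha carbon C7 bears an ethyl group and the methyl ester group, while C9 is a bare methylene end. The pairing as drawn joins the two ends of the chain to the two alkene carbons: C3 meets the methylene end C9, and O1 meets the substituted carbon C7.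

Reading round the product, the atoms run C3, N8, O1, C7, C9 and back to C3, a five-membered ring with formal charges on neither N8 nor O1. C7 comes out as a stereocentre, bearing O1, C9, the ethyl group and the ester group, and it is drawn in one configuration. The vinyl group and the ester group keep their own bonds as drawn, the one now on the ring at C3, the other at C7.

All of this happens in the same step, through one saddle point. There the five reacting atoms form a ring, and the ester carbonyl group is s-cis to the reacting C9-C7 double bond. The drawings fix which atoms end up joined; the height of the barrier is a matter for the calculation. How high is that saddle point?

No structure was relaxed in a solvent: each number there rests on single points at the gas-phase geometries and is set against the gas phase; energies are electronic, at B3LYP-D3(BJ)/def2-SVP, the barrier counted from the complex of the two partners; 0.5 kcal/mol or less counts as about the same. For this step the calculation arrives at a barrier of 11.1 kcal/mol in the gas phase. The conductor-like model lowers the barrier by 0.1 kcal/mol in acetonitrile and leaves it unchanged to the tenth of a kcal/mol in toluene: both count as about the same as in the gas phase. SMD lowers the barrier by 0.2 kcal/mol in acetonitrile and raises it by 0.1 kcal/mol in toluene: both count as about the same as in the gas phase. For each solvent the two continuum models, the conductor-like one and SMD, give barriers within 0.5 kcal/mol of each other. By charge is meant the IAO charge. The labelled atoms are C3, N8 and O1 of the nitrile oxide and C7 and C9 of the alkene; at them C3-C9 and O1-C7 form, C3-N8 drops to a double bond and C9-C7 drops to a single bond. The labelled atoms bear 0.12 e less charge, whatever its sign, at the transition state than at the reactant end of the path. In every 100 steps computed alike whose labelled atoms bear over 0.10 e less charge, signs aside, at the transition state, acetonitrile in the conductor-like model lowers the barrier in 31, raises it in 33 and leaves it about the same in 36: this step belongs to the 36 with about the same barrier; in SMD acetonitrile leaves this step's barrier about the same.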